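In `CC(=O)OCC(C)(C)[C:6]#[CH:8].C[S:1][OH:4]>>CC(=O)OCC(C)(C)[C:6](=[CH2:8])[S@@:1](C)=[O:4]`, the alkyne carbon C6 bears a quaternary carbon, which carries two methyl groups and a methylene linked through oxygen to an acetyl group. The alkyne carbon C8, at the chain end, bears one hydrogen. In the other molecule, S1 bears a methyl group and O4, and O4 bears H4.

The step drawn here, read from left to right, is a syn addition of a sulfenic acid to an alkyne over five centres, giving the vinyl sulfoxide.

Which bonds change, and between which atoms? C6-S1 forms, joining the sulfur to the inner alkyne carbon. C8-H4 forms and O4-H4 breaks, which carries H4 from the oxygen to the terminal carbon. C8-C6, a triple bond in the alkyne, is a double bond in the product, and S1-O4 goes from a single to a double bond.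

What is new in the product? C6 now bears S1 beside the quaternary carbon. C8 is a methylene end, with the former H4 beside its original hydrogen. O4, stripped of H4, is the sulfoxide oxygen on S1.

Counted from the separated molecules: electronic energies, gas phase, geometries from B3LYP-D3(BJ)/def2-SVP throughout. -0.8 kcal/mol: by so much this step's barrier moves from M06-2X/def2-TZVP, 13.3 kcal/mol, to ωB97M-V/def2-TZVP, 12.5 kcal/mol. Computed alike, 338 steps of its class show a median move of -0.6 kcal/mol; eight of ten moves range from -1.1 kcal/mol to -0.3 kcal/mol: this step lies inside that span. For a next step computed alike expect the barrier at ωB97M-V/def2-TZVP within 0.5 kcal/mol of its barrier at M06-2X/def2-TZVP plus the class's median: for eight of ten or more of the counted steps the allowance was enough. This step's own two misses: 0.8 kcal/mol with nothing added, 0.2 kcal/mol with the median added (12.7 kcal/mol against 12.5 kcal/mol); the second is within the allowance. This step belongs to the 338 steps counted.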